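`N#Cc1cccc([C:5]2=[C:2](C(F)(F)F)[C@H:8]3CC[C@@H:4]2[C:3]3=[O:7])c1>>N#Cc1cccc([C:5]2=[CH:4]CC[CH:8]=[C:2]2C(F)(F)F)c1.[C-:3]#[O+:7]`

`CCC[C:5]1=[C:2](C(F)(F)F)[C@H:8]2CC[C@@H:4]1[C:3]2=[O:7]>>CCC[C:5]1=[CH:4]CC[CH:8]=[C:2]1C(F)(F)F.[C-:3]#[O+:7]`

The pair shown is made of two reactions of a single class: each time, from left to right as drawn, a cheletropic loss of carbon monoxide from a cyclic ketone to a diene.

Both reactions start from one molecule and end with two. On the left-hand side stands a bridged bicyclic ketone: the carbonyl carbon C3 is bonded to C8 and to C4, and these two ring carbons are linked on one side through the double bond C2-C5 and on the other through two methylene groups. C2 carries a trifluoromethyl group. On the right-hand side stand carbon monoxide, made up of C3 and O7, and a six-membered ring with two carbon-carbon double bonds. In both members two bonds break, C8-C3 and C4-C3, so C3 remains bonded to O7 alone. C3-O7, the carbonyl double bond of the ketone, rises to a triple bond. C8-C2 rises to a double bond, C5-C4 rises to a double bond, and C2-C5 drops to a single bond.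

The changed group stands on C5. In the 3-cyanophenyl member it is a 3-cyanophenyl group, and in the propyl member it is a propyl group. On both sides of each reaction this group is bonded directly to C5, an atom whose bonds change, as C5 belongs to both C2-C5 and C5-C4. The cyano group of the 3-cyanophenyl member lies further off, on the benzene ring.

For both members the reaction energy is taken between the separate, relaxed molecules of the two sides, right-hand side less left-hand side; reactants and products keep the structures optimised at B3LYP-D3(BJ)/def2-SVP, where their harmonic frequencies are computed as well; the reaction energies compared come from the single level B3LYP-D3(BJ)/def2-SVP, for the gas phase; which member has the lower, that is the more negative, reaction energy is said only for differences above 1.0 kcal/mol; the conditions behind a free energy are an ideal gas at 1 atm for each molecule, and 298.15 K; both reactions split one molecule into two; the entropy gained with the new free motion enters only the free energy, with a minus sign.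

In electronic energy the reaction energy of the 3-cyanophenyl member is 11.9 kcal/mol and that of the propyl member 12.3 kcal/mol; with a difference of 0.4 kcal/mol no lower member is named.

The 3-cyanophenyl member has a reaction energy of -3.3 kcal/mol in free energy, the propyl member one of -1.8 kcal/mol; the difference comes to 1.5 kcal/mol, and the lower value belongs to the 3-cyanophenyl member.

On paper, the propyl member's reaction forwards and the 3-cyanophenyl member's backwards add up to an exchange, whose energy is the propyl member's reaction energy less the 3-cyanophenyl member's.

The step from electronic energy to free energy changes the reaction energy of the 3-cyanophenyl member by -15.2 kcal/mol and that of the propyl member by -14.1 kcal/mol; the difference reads +0.4 kcal/mol in electronic energy and +1.5 kcal/mol in free energy and so changes by 1.1 kcal/mol.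

The count for this class covers 320 pairs built from 264 reactions: this change of the kind of energy shifts a reaction energy by 14.8 kcal/mol and the difference within a pair by 0.3 kcal/mol, median sizes; in eight pairs out of ten the difference changes by at most 0.7 kcal/mol; ranking is possible in electronic energy for 192 pairs: in free energy the ranking comes out the same in 163, opposite in none, too close to call in 29; the pairs counted for the class include this pair.

If a further pair from the class is to be judged, take the difference as it stands in electronic energy and use that value in free energy: eight pairs out of ten stay within 0.7 kcal/mol; the lower member stays the lower in 163 of 192 pairs that can be ranked; single reaction energies are shifted at least twice as much, 14.8 kcal/mol against 0.3 kcal/mol in the median; the 0.7 kcal/mol reflects how the differences scatter, not how accurate the harmonic treatment is.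

The rule, applied to this pair, misses by 1.1 kcal/mol, outside the 0.7 kcal/mol allowed; the call is too close in electronic energy; in free energy the lower reaction energy belongs to the 3-cyanophenyl member.

How often such an estimate holds was counted on some computed cases of the class; for further cases it may hold less often.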